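Let us begin with what the forecaster could see, and what it could not. It sees the drawn structures, the bonds that change, the level and the medium; it sees no number of the calculation. We put the step on the board just as it saw it: `[H]/N=[CH:3]/[N:7](C)C[CH:4]=[C:1]=C>>[H]/N=[CH:3]/[C:1](=C)[C@@H:4]1C[N:7]1C`.

Let us read the reactant from the left. A carbon-nitrogen double bond leads to C3, and C3 is joined to N7. N7 also carries a methyl group and a methylene carbon. That methylene carbon is joined to C4, and C4 is one end of the allene, with C1 at its centre and a methylene end beyond. In the product, C3 is joined to C1, and C1 has a double bond to the methylene end. N7, C4 and the methylene carbon close a three-membered ring. Two bonds form, C3-C1 and N7-C4. One bond breaks, N7-C3. C4-C1 drops to a single bond. N7, C3, C1 and C4 are the reacting atoms, and at the transition state they form a ring of four atoms.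

Now we follow the forecaster's reasoning. The forecaster reasoned that the lone pair on N7 should delocalise into the carbon-nitrogen double bond, and that this should strengthen N7-C3. It argued that losing that conjugation should cost energy before the new bonds compensate. The forecaster argued that forming so small a ring while a large fragment moves across two carbons should demand a tight, twisted geometry. The forecaster concluded that both costs should land on the barrier. The forecaster reasoned that nothing in the product should offer strong stabilisation beyond the new conjugated fragment, and that the transition state should therefore sit near the middle of the path. It reasoned that the breaking N7-C3 should be stretched at that point, and that the forming N7-C4 should be slightly longer.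

Now we turn to the calculation, taking the energy and then the lengths. We need the convention on the board: barriers are counted from the minimum at the reactant end of the path; unless something else is named they are given in electronic energy, in the gas phase, at ωB97M-V/def2-TZVP//B3LYP-D3(BJ)/def2-SVP. How high is the climb? The calculation gives a 73.7 kcal/mol barrier in electronic energy above the minimum at the reactant end of the path at ωB97M-V/def2-TZVP//B3LYP-D3(BJ)/def2-SVP in the gas phase. The blind forecast of 40.0 kcal/mol for the barrier in electronic energy above the minimum at the reactant end of the path at ωB97M-V/def2-TZVP//B3LYP-D3(BJ)/def2-SVP in the gas phase came out 33.7 kcal/mol too low. For the step as a whole we have a reaction energy of 3.3 kcal/mol in electronic energy between the minima at the two ends of the path at ωB97M-V/def2-TZVP//B3LYP-D3(BJ)/def2-SVP in the gas phase.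

What motion carries the molecule over the top? The optimised structure has a single imaginary frequency of 435i cm-1. N7-C4 makes up 74% of the stretching of the three forming and breaking bonds in the imaginary mode; N7-C3 makes up 17% of the stretching of the three forming and breaking bonds in the imaginary mode; C3-C1 makes up 9% of the stretching of the three forming and breaking bonds in the imaginary mode.

We go through the bonds one at a time, beginning with the bond that breaks. The calculation has N7-C3 at 1.37 Å at the reactant end of the path, and the transition state has N7-C3 at 1.55 Å at the transition state. The forecast of 2.05 Å for N7-C3 came out 0.50 Å too long. Next comes the bond from nitrogen to the allene. The path ends with N7-C4 at 1.46 Å at the product end of the path, and the transition state has N7-C4 at 1.81 Å at the transition state. The forecast of 2.15 Å for N7-C4 came out 0.34 Å too long. Setting the two nitrogen bonds side by side, N7-C3 at the transition state, 1.55 Å, is shorter than N7-C4, 1.81 Å. The third bond joins two carbons. We find C3-C1 at 1.65 Å at the transition state, with C3-C1 at 1.49 Å at the product end of the path to compare.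

Lengths take us only so far, and we want a measure of bonding as well, so we write down the definitions: charges are IAO charges and bond orders are Wiberg bond orders in the IAO basis, at B3LYP-D3(BJ)/def2-SVP. The three reacting bonds carry a C3-C1 bond order of 0.77 at the transition state, an N7-C4 bond order of 0.55 and an N7-C3 bond order of 0.79. The old allene link shows a C4-C1 bond order of 1.15.

What about the atoms themselves? We set -0.20 e on C4 at the reactant end of the path beside -0.05 e on C4 at the transition state. For the nitrogen we set -0.16 e on N7 at the reactant end of the path beside -0.09 e on N7 at the transition state.

How far has each bond come? C3-C1 has made 74% of its change in bond order; N7-C4 has made 57% of its change in bond order; N7-C3 has made 33% of its change in bond order. On average the three forming and breaking bonds stand at 55% of their change in bond order, and we also have a synchronicity of 0.80 at the transition state. Along the path the bonds change in one stage, and along the path N7-C3 lags behind C3-C1. Now the look of the saddle point: the blind forecast that the transition state would be central holds: the saddle point is central.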